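Exam question: follow the step `N#CC[N:8]1[C:10](=[O:4])[C:1](=[O:7])[CH:9]=[C:5]1c1ccccc1>>N#CC/[N:8]=[C:5](\c1ccccc1)[CH:9]=[C:1]=[O:7].[C-:10]#[O+:4]` along its path, from the reactant end to the product end, and state the height of its barrier.

Answer: two bonds have to break, N8-C10 and C10-C1, and no bond forms as drawn. The reactant `N#CC[N:8]1[C:10](=[O:4])[C:1](=[O:7])[CH:9]=[C:5]1c1ccccc1` is built on a five-membered ring. Its ring atoms in turn are N8, C10, C1, C9 and C5. C10 carries O4 and C1 carries O7, so the ring holds two adjacent carbonyl groups. N8 bears the cyanomethyl group, C5 bears the phenyl group, and C9 is joined to C5 by a double bond. Both breaking bonds end at C10, so that atom leaves the ring with O4 as `[C-:10]#[O+:4]`, and what remains is the open chain `N#CC/[N:8]=[C:5](/[CH:9]=[C:1]=[O:7])c1ccccc1`. In that chain N8-C5 rises to a double bond, C9-C5 drops to a single bond and C1-C9 rises to a double bond, which leaves C1 doubly bonded to both C9 and O7. The bond C10-O4 is drawn double in the reactant and triple in `[C-]#[O+]`.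

The step drawn here, read from left to right, is a loss of carbon monoxide from a pyrrole-2,3-dione to an imidoylketene.

What has to be settled is where on the path the transition state lies, how far the breaking bonds have changed there and how high the barrier is.

For the energies along the way, the level is B3LYP-D3(BJ)/def2-SVP in the gas phase and the energies are given in electronic energy, unless something else is named; a barrier is counted from the minimum at the reactant end of the path. Bond orders are Wiberg bond orders in the IAO basis.

The atom to watch on the path is C10, with its bonds to N8 and C1. In the calculation, at 26% of the stretch of the path in which the bonds change the electronic energy at B3LYP-D3(BJ)/def2-SVP in the gas phase is 28.4 kcal/mol above the minimum at the reactant end of the path, with N8-C10 at 1.66 Å (bond order 0.79), C10-C1 at 1.91 Å (0.63).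

Where does the transition state lie? The transition state lies at 56% of the stretch of the path in which the bonds change.

How far have the two breaking bonds changed at the transition state? The two breaking bonds have made 71% of their change in bond order at the transition state, on average: by that measure (under 40% early, over 60% late) it is late; where it lies on the way, in per cent of the stretch, is another measure.

How high is the transition state above the reactant? The climb comes out as a barrier in electronic energy above the minimum at the reactant end of the path at B3LYP-D3(BJ)/def2-SVP in the gas phase that comes to 43.4 kcal/mol. Beside it stands a barrier in electronic energy above the minimum at the reactant end of the path at ωB97M-V/def2-TZVP//B3LYP-D3(BJ)/def2-SVP in the gas phase that comes to 41.2 kcal/mol. The path has a single stage.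

Beyond the transition state the atoms to look at are again C10, N8 and C1. At 75% of the stretch of the path in which the bonds change the electronic energy at B3LYP-D3(BJ)/def2-SVP in the gas phase is 41.7 kcal/mol above the minimum at the reactant end of the path, with N8-C10 at 2.27 Å (bond order 0.20), C10-C1 at 2.52 Å (0.10). At 75% of that stretch the path is not yet at its end: the energy there lies 6.8 kcal/mol above the minimum at the product end of the path. The step has a reaction energy of 34.9 kcal/mol in electronic energy between the minima at the two ends of the path at B3LYP-D3(BJ)/def2-SVP in the gas phase. B3LYP-D3(BJ)/def2-SVP puts this step's reaction energy too high: on the same geometries ωB97M-V/def2-TZVP gives +25.4 kcal/mol.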